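`N#C[c:9]1[cH:4][cH:2]o[cH:6]1.C=C[CH:1]=[O:3]`

Two bonds have to be made, C2-C1 and C6-O3: the carbonyl carbon of acrolein joins one end of the diene of a substituted furan, and the carbonyl oxygen joins the other end. Nothing is broken outright. C1-O3 drops to a single bond, C2-C4 and C9-C6 each drop to a single bond, and C4-C9 rises to a double bond. The furan is `N#C[c:9]1[cH:4][cH:2]o[cH:6]1`. Its five-membered ring runs from the ring oxygen through C2, C4, C9 and C6 and back to that oxygen. C2 and C6 are the two carbons bonded to the ring oxygen, and each carries a hydrogen. C4 also carries a hydrogen, and C9 carries the cyano group, so the cyano group stands on the carbon next to C6 and two bonds away from C2. The aldehyde is `C=C[CH:1]=[O:3]`. C1 is its carbonyl carbon, with O3 as the carbonyl oxygen, and C1 carries one hydrogen and a vinyl group. The double bond of that vinyl group is the same on both sides of the arrow. The product is the bicycle `C=C[C@H:1]1[C@@H:2]2O[C@@H:6]([C:9](C#N)=[CH:4]2)[O:3]1`, with C2 and C6 as its bridgeheads. Three bridges link them: the former furan oxygen, the pair C4 and C9, and the pair C1 and O3. The newly closed six-membered ring runs through C2, C4, C9, C6, O3 and C1. The cyano group stays on C9, which is now an alkene carbon bonded to C4. The vinyl group stays on C1, which now stands between C2 and O3. C6 ends up bonded to two oxygens, the former furan oxygen and O3, and keeps its hydrogen. The transition state treated here is the endo one, and in it the reacting atoms form a ring of six atoms. This reaction's class has a card, which rests on 33 reactions of our own computing; each is, as drawn, a hetero-Diels-Alder reaction of a diene with a heterodienophile, and has a path that joins its two ends; all of them are computed here along the path that takes the endo approach, and pair a furan with an aliphatic aldehyde. A barrier counts from the separated molecules; all energies are electronic, at ωB97M-V/def2-TZVP//B3LYP-D3(BJ)/def2-SVP in the gas phase. From 14.3 kcal/mol to 28.6 kcal/mol run the middle eight tenths of the card's barriers; the median of all is 26.1 kcal/mol. Tried on its own members, each left out in turn, the median of the others misses the calculated barrier by 4.6 kcal/mol on the mean; 42% of these estimates lie within two kcal/mol. Made without this reaction, the estimate is 26.1 kcal/mol. Calculated, the barrier is 28.0 kcal/mol. This barrier lies inside the span in which eight of ten of the card's barriers lie. The estimate came out 1.9 kcal/mol too low, a miss smaller than the card's mean error of 4.6 kcal/mol. At the saddle point, for C2-C1 eight of ten of the card's reactions have 1.83 Å to 1.95 Å, the card estimates 1.87 Å, and the calculation gives 2.03 Å; for C6-O3 eight of ten of the card's reactions have 1.90 Å to 2.07 Å, the card estimates 1.98 Å, and the calculation gives 1.79 Å. The saddle point is central, judged by how far the bond changes have come.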